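How far does the barrier of this step move between two kinds of calculation, and what do I allow for on a next step of its class?

Start with the groups on the reacting atoms, as drawn here: `COC(=O)c1ccc(-c2ccc(-[c:1]3[n:4][s:3][c:6](=O)[o:5]3)o2)cc1>>COC(=O)c1ccc(-c2ccc([C:1]#[N+:4][S-:3])o2)cc1.O=[C:6]=[O:5]`. As drawn, from left to right, this step is a loss of carbon dioxide from a 1,3,4-oxathiazol-2-one to a nitrile sulfide.

Take the reactant atom by atom. Its heterocycle has five ring atoms: C1, N4, S3, C6 and O5. C1 is bonded to N4 and O5 inside that ring, and its one substituent is a furan ring. The furan carries a benzene ring at its other carbon next to the furan oxygen, and the benzene ring has a methyl ester group at the position opposite the furan. N4, S3 and O5 carry no substituent. S3 stands between N4 and C6, and O5 stands between C6 and C1. C6 carries a carbonyl oxygen outside the ring, and no ring atom bears a hydrogen.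

Now the changes, which turn one molecule into two. C1-O5 breaks and S3-C6 breaks, and these two cuts open the ring and separate C6 from the rest. C6 leaves with O5 and its carbonyl oxygen, and C6-O5 rises to a double bond, which gives carbon dioxide. In the larger product, C1-N4 is drawn as a triple bond, N4 bears a formal positive charge, and S3 is a terminal atom on N4 with a formal negative charge. The furan, the benzene ring and the ester group are drawn the same on both sides.

Electronic energies in the gas phase, barriers from the reactant at its lowest located minimum; both levels on geometries from B3LYP-D3(BJ)/def2-SVP. Between B3LYP-D3(BJ)/def2-SVP and B3LYP-D3(BJ)/def2-TZVP this step's barrier moves by -0.2 kcal/mol: from 35.2 kcal/mol to 35.0 kcal/mol. In its class, 97 steps computed alike, the same change comes to -0.6 kcal/mol in the median and to between -0.8 kcal/mol and -0.3 kcal/mol in eight of ten: this step lies over the upper end of that span. For a next step of this class computed alike: add the class's median to the barrier at B3LYP-D3(BJ)/def2-SVP and allow for 0.3 kcal/mol: so near the sum came to the barrier at B3LYP-D3(BJ)/def2-TZVP in eight of ten or more of these steps. This step's own sum, 34.6 kcal/mol, misses its barrier at B3LYP-D3(BJ)/def2-TZVP by 0.4 kcal/mol: more than the allowance. B3LYP-D3(BJ)/def2-TZVP puts this step's barrier too low: on the same geometries ωB97M-V/def2-TZVP gives 43.6 kcal/mol.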